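`[Au+:3]<-1(<-[C:1](c2c([NH2:5])c(ccc2)CCC[NH:4]c2ccc(C(O)=O)cc2)#[C:6]1C)<-[P:7](C)(C)C`

Two groups sit next to the metal, the phosphorus group on P7 and the alkyne C1-C6, and your question was what they do in this step: `[Au+:3]<-1(<-[C:1](c2c([NH2:5])c(ccc2)CCC[NH:4]c2ccc(C(O)=O)cc2)#[C:6]1C)<-[P:7](C)(C)C>>[Au:3](<-[P:7](C)(C)C)[C:1]1c2c(c(ccc2)CCC[NH:4]c2ccc(C(=O)O)cc2)[NH2+:5][C:6]=1C`. The origin of the energies and coordinates is the neural network potential OrbMol v2. Let us read the drawing from Au3 outward. In the starting complex Au3 bears trimethylphosphine. The other partner is the alkyne, with a methyl group on C6 and a benzene ring on C1. On the ring carbon beside the one holding C1 stands N5, an amino group whose hydrogens include H5. The next ring carbon along carries a chain of three carbons, and that chain ends at N4, which bears a second benzene ring with a carboxylic acid at the para position. What happens here is the attack of an ortho heteroatom on an aryl alkyne bound to gold. By the drawing, C6-N5 forms while Au3-C6 breaks. In the drawn end, C1, C6, N5 and two carbons of the benzene ring form a five-membered ring, Au3 sits on C1, and N5 keeps both its hydrogens and carries the plus sign. The whole is a singly charged cation, computed without a counterion.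

The drawing leaves several things open. How far apart are C6 and N5 along the way? C6-N5 is 2.30 Å at the top and 1.50 Å at the finish. How much of the hold of Au3 on C6 survives at the top? At the top Au3-C6 is 2.68 Å; it is 2.28 Å at the outset and 3.05 Å at the finish. Where does the metal settle instead? Au3-C1 is 2.11 Å at the top, against 2.31 Å at the outset and 2.07 Å at the finish. The angle Au3-C1-C6 runs from 73° at the outset to 102° at the top and to 126° at the finish. What becomes of the alkyne itself? At the outset C1-C6 is 1.23 Å, at the top 1.26 Å, at the finish 1.34 Å. And the phosphorus side of the metal? Au3-P7 runs from 2.30 Å at the outset to 2.29 Å at the top and to 2.31 Å at the finish. At the top the angle P7-Au3-C1 is 174°, at the finish 176°. The chain holds one more question: how far does H5 on N5 stand from N4? H5···N4 is 3.7 Å at the outset, 3.0 Å at the top and 2.0 Å at the finish.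

That leaves the cost of the climb, and here are the terms of the count. OrbMol v2 approximates ωB97M-V/def2-TZVPD, and a small network trained at that level on like steps corrected its electronic energies. Zero-point energy is left out of the electronic energies. Energies are gas-phase electronic energy, counted from the starting minimum. The step passes over an activation barrier of 11.6 kcal/mol. One initial conformer lies behind the barrier. The end lies 12.7 kcal/mol below the start. The profile also carries a barrier of 24.3 kcal/mol for the way back. The other steps of the cycle were not calculated.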